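Let us put the step on the board and read it slowly: `C/[N+:3]([O-:1])=[CH:5]/c1cccs1.N#C[C:7](C#N)=[CH2:2]>>C[N:3]1[O:1][C:7](C#N)(C#N)[CH2:2][C@H:5]1c1cccs1`. On the left, C5 carries one hydrogen and a thiophene ring and is double-bonded to N3. N3 also carries a methyl group and O1, with the formal positive charge on N3 and the formal negative charge on O1. In the partner, C7 carries two cyano groups, and C2 is a methylene end.

Two bonds form, C5-C2 and O1-C7, and in the drawn product N3, O1, C7, C2 and C5 make up a ring of five atoms. C5-N3 drops to a single bond, and C2-C7 drops to a single bond. The step drawn here, read from left to right, is a 1,3-dipolar cycloaddition of a nitrone to an alkene.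

We take the saddle point and the minima on both sides from one optimisation, at B3LYP-D3(BJ)/def2-SVP; each other level we consider is a single point on those geometries. How high is the barrier at the level of the geometry? What do the other levels give on these structures? And how far does each one stand from that reference?

We need one convention in place now: unless something else is named, an energy here is an electronic energy at B3LYP-D3(BJ)/def2-SVP in the gas phase and a barrier is counted from the complex of the two partners. Our reference entry on the board is a 16.6 kcal/mol barrier at B3LYP-D3(BJ)/def2-SVP in the gas phase, in electronic energy, above the complex of the two partners. Next we strike out the dispersion term and keep the basis set, and there the calculation arrives at a 17.8 kcal/mol barrier at B3LYP/def2-SVP//B3LYP-D3(BJ)/def2-SVP in the gas phase, in electronic energy, above the complex of the two partners. A different basis set comes next, and we write down a 17.1 kcal/mol barrier at B3LYP/6-31G(d)//B3LYP-D3(BJ)/def2-SVP in the gas phase, in electronic energy, above the complex of the two partners. Staying with that basis set, we try another functional and find a 17.0 kcal/mol barrier at M06-2X/6-31G(d)//B3LYP-D3(BJ)/def2-SVP in the gas phase, in electronic energy, above the complex of the two partners. The last entry in the column is a 16.1 kcal/mol barrier at PBE0-D3(BJ)/def2-TZVP//B3LYP-D3(BJ)/def2-SVP in the gas phase, in electronic energy, above the complex of the two partners.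

Now the reaction energies, taken in the same order of levels. We begin with a -1.0 kcal/mol reaction energy at B3LYP-D3(BJ)/def2-SVP in the gas phase, in electronic energy, between the minima at the two ends of the path. Beside it we place a -0.5 kcal/mol reaction energy at B3LYP/def2-SVP//B3LYP-D3(BJ)/def2-SVP in the gas phase, in electronic energy, between the minima at the two ends of the path. The next line carries a -2.9 kcal/mol reaction energy at B3LYP/6-31G(d)//B3LYP-D3(BJ)/def2-SVP in the gas phase, in electronic energy, between the minima at the two ends of the path. Then comes a -14.6 kcal/mol reaction energy at M06-2X/6-31G(d)//B3LYP-D3(BJ)/def2-SVP in the gas phase, in electronic energy, between the minima at the two ends of the path. Our column closes with a -7.2 kcal/mol reaction energy at PBE0-D3(BJ)/def2-TZVP//B3LYP-D3(BJ)/def2-SVP in the gas phase, in electronic energy, between the minima at the two ends of the path.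

Back to the barrier, and to the distance of each level from the reference. We begin with the dispersion term: at B3LYP-D3(BJ)/def2-SVP, in electronic energy, the D3(BJ) dispersion term lowers the barrier, counted from the complex of the two partners, by 1.2 kcal/mol. Turning to the other basis set, with B3LYP-D3(BJ)/def2-SVP as the reference, B3LYP/6-31G(d)//B3LYP-D3(BJ)/def2-SVP moves the barrier, counted from the complex of the two partners, by no more than 0.5 kcal/mol, in electronic energy in the gas phase: the two values count as about the same (this shift includes the effect of dropping the dispersion correction). On that same basis set with the other functional, with B3LYP-D3(BJ)/def2-SVP as the reference, M06-2X/6-31G(d)//B3LYP-D3(BJ)/def2-SVP moves the barrier, counted from the complex of the two partners, by no more than 0.4 kcal/mol, in electronic energy in the gas phase: the two values count as about the same. For the last entry on the board, with B3LYP-D3(BJ)/def2-SVP as the reference, PBE0-D3(BJ)/def2-TZVP//B3LYP-D3(BJ)/def2-SVP moves the barrier, counted from the complex of the two partners, by no more than 0.5 kcal/mol, in electronic energy in the gas phase: the two values count as about the same.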